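The forecaster pictured a closed exchange among four atoms on seeing `C[O:5][C:2](=O)N[NH:6][N:7]=O` set beside `C[O:5][N:7]=O` and `O=[C:2]1N[NH:6]1`. The drawn structures fix what has to happen. N7 carries the nitroso oxygen and is bonded to N6. O5 carries the methyl group and is bonded to the carbonyl carbon C2. In the products O5 is attached to N7, and C2 is attached to N6 within a three-membered ring made of C2 and two nitrogen atoms. N6-C2 and O5-N7 are the new bonds, while C2-O5 and N6-N7 are lost, and the reacting atoms form a ring of four atoms at the saddle point.

The forecaster reasoned that an exchange of this kind should be costly in itself, since the orbitals on the four atoms could not all overlap properly at once. It reasoned further that no polar assistance would be at hand to ease the passage. The forecaster thought that the carbonyl group would help N6 to attack C2, and that the nitroso group would make N7 a reasonably good unit for transfer. The small ring with its carbonyl carbon was expected to make the products expensive to reach, so the barrier should combine this cost with the intrinsic penalty of the exchange. From the same cost of the products the forecaster inferred that the saddle point should look like the products. N6-N7 was therefore expected to be stretched beyond an ordinary single bond between two nitrogen atoms. O5-N7 was expected to be bonding already, yet not at the length of a finished bond.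

The geometry comes before the energies. For the nitrogen-nitrogen bond that is given up, the optimised path has an N6-N7 distance of 1.35 Å at the reactant end of the path, and the saddle point has an N6-N7 distance of 2.09 Å at the transition state. On this length, the forecast of 1.95 Å for N6-N7 is 0.14 Å shorter than the calculated value and counts as a hit. The partner that receives N7 is O5: the optimised saddle point shows an O5-N7 distance of 1.89 Å, against an O5-N7 distance of 1.39 Å at the product end of the path. The blind forecast of 1.85 Å for O5-N7 at the transition state is 0.04 Å shorter than the calculated value and counts as a hit. The other two bonds of the four-membered ring complete the geometry, with an N6-C2 distance of 1.47 Å and a C2-O5 distance of 1.77 Å.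

How far has each bond come at this point? Here by bond order is meant the Wiberg bond order in the IAO basis, by charge the IAO charge, at B3LYP-D3(BJ)/def2-SVP. In the calculation N6-C2 has covered 79% of the way to its product bond order at the transition state, and N6-N7 has covered 73% of the way to its product bond order. For the remaining pair, C2-O5 has covered 59% of the way to its product bond order, and O5-N7 has covered 42% of the way to its product bond order. Across the ring, the four forming and breaking bonds have made 63% of their change in bond order on average. As to the place of the saddle point on the path, the blind forecast that the transition state would be late holds: the saddle point is late. Regarding the sequence of events, the path runs in two stages through a single transition state, with no minimum between them.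

The energies remain, and energies are given in electronic energy at M06-2X/def2-TZVP//B3LYP-D3(BJ)/def2-SVP in the gas phase, unless something else is named, and a barrier is counted from the minimum at the reactant end of the path. The two ends of the path are separated by a 58.8 kcal/mol reaction energy in electronic energy between the minima at the two ends of the path at M06-2X/def2-TZVP//B3LYP-D3(BJ)/def2-SVP in the gas phase. For the height of the saddle point, with the saddle point and the minima on both sides kept as optimised at B3LYP-D3(BJ)/def2-SVP, the barrier in electronic energy above the minimum at the reactant end of the path in the gas phase comes to 87.2 kcal/mol at B3LYP-D3(BJ)/def2-SVP, 91.0 kcal/mol at ωB97M-V/def2-TZVP and 93.9 kcal/mol at M06-2X/def2-TZVP. Set against that value, the blind forecast of 58.0 kcal/mol for the barrier in electronic energy above the minimum at the reactant end of the path at M06-2X/def2-TZVP//B3LYP-D3(BJ)/def2-SVP in the gas phase lies 35.9 kcal/mol under the calculated value.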